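Bonds to make and break, read off `CCC(=O)[N-:5][N+:4](C)=[CH2:1].FC(F)[C:7]#[CH:6]>>CCC(=O)[N:5]1[N:4](C)[CH2:1][C:7](C(F)F)=[CH:6]1`: C1-C7 and N5-C6 are the two that form, and the drawing shows none cut outright. The step drawn here, read from left to right, is a 1,3-dipolar cycloaddition of an azomethine imine to an alkyne. In the azomethine imine `[CH2:1]=[N+:4](C)[N-:5]C(=O)CC`, C1 is a methylene carbon double-bonded to N4, and N4 is single-bonded to N5. N4 carries a methyl group and the formal positive charge. N5 carries the formal negative charge and a propanoyl group, attached through its carbonyl carbon. The alkyne `[CH:6]#[C:7]C(F)F` is a terminal one: C6 bears a hydrogen, C7 bears a difluoromethyl group, and C7-C6 is drawn as a triple bond. The new connections join the methylene carbon C1 to C7, the alkyne carbon with the difluoromethyl group, and the acylated nitrogen N5 to C6, the alkyne carbon with the hydrogen. C1-N4 drops to a single bond. The product `CCC(=O)[N:5]1[CH:6]=[C:7](C(F)F)[CH2:1][N:4]1C` has a new five-membered ring holding both nitrogens, with C7-C6 drawn as a double bond in that ring and no formal charges left on N4 or N5. Electronic energies in the gas phase, barriers from the separated molecules; both levels on geometries from B3LYP-D3(BJ)/def2-SVP. 11.8 kcal/mol at B3LYP/def2-SVP, 4.2 kcal/mol at B3LYP-D3(BJ)/def2-SVP: this step's barrier moves by -7.6 kcal/mol between the two. Among the 392 steps of its class computed alike the median move is -8.6 kcal/mol; between -10.1 kcal/mol and -7.3 kcal/mol lie eight of ten: this step lies inside that span. Take the barrier at B3LYP/def2-SVP of a next step computed alike and add the median of its class; the barrier at B3LYP-D3(BJ)/def2-SVP should lie within 1.5 kcal/mol of that: in the class itself that held for eight of ten or more of the steps. This step's own barriers, 11.8 kcal/mol at B3LYP/def2-SVP and 4.2 kcal/mol at B3LYP-D3(BJ)/def2-SVP, differ by 7.6 kcal/mol; counting the median in, the sum is 3.2 kcal/mol, the distance 1.0 kcal/mol: within the allowance. This step does not belong to the 392 steps counted.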